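The forecaster thought first of a carbon that gives up both of its hydrogens at once. The reactant is `C[C@H]1[C@H]2CO[C@@H]12`, with labels `C[C@@H]1[C@H]2[C@@H]1[CH2:7][O:5]2`. It is a bicyclic ether in which a four-membered ring that holds O5 and C7 shares an edge with a three-membered carbon ring that bears a methyl group. C7 is the methylene carbon beside O5 and carries H7a and H7b.

What has to change? Read off the drawn structures, C7-H7a breaks, C7-H7b breaks and H7a-H7b forms. The products are `C[C@H]1[C@H]2[C-:7]=[O+:5][C@@H]12` and `[H][H]`. In the first of them C7 has only two neighbours and is drawn with a negative formal charge, doubly bonded to a positively charged O5. No bond of either ring is broken.

How high would the barrier be? The forecaster reasoned that two strong bonds from carbon to hydrogen are given up and that only one bond between hydrogens is won in return. It reasoned that the divalent carbon left at C7 would be costly to make. The forecaster thought that a lone pair on O5 would donate into the empty orbital at C7, and it expected this to reduce the cost without making the step cheap. The forecaster judged the saturated three-membered ring and its methyl group to be of no real help.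

What would the transition state look like? The forecaster inferred from so costly a product that the transition state should be late. It expected the new bond between H7a and H7b to be almost made there, only slightly stretched beyond its length in molecular hydrogen. Both bonds from C7 to hydrogen should be substantially stretched, the forecaster thought, and one of them should be stretched further than the other. For C7-H7a it guessed a clear lengthening that stopped short of a full parting.

The energies at B97-D3/def2-mSVP are electronic energies in the gas phase, each side as the set optimised it, the molecules of a side together as one complex: the energies and the saddle point come from the data set of Grambow, Pattanaik and Green, which checked that the motion of the imaginary mode fits the bonds that change and reports no path followed down from the saddle point. Ours, at B3LYP-D3(BJ)/def2-SVP on the set's geometries, are the bond orders (Wiberg, IAO basis), the IAO charges and any energy named at that level.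

How close are the two hydrogens at the saddle point? The three reacting atoms C7, H7a and H7b form a ring of three atoms there. The optimised structure has H7a-H7b at 1.07 Å at the transition state, to be set beside H7a-H7b at 0.75 Å in the products' complex. On this distance, the blind forecast of 1.05 Å for H7a-H7b at the transition state is 0.02 Å shorter than the calculated value and counts as a hit.

How long are the two bonds from C7? In the calculation one finds C7-H7a at 1.10 Å in the reactant and C7-H7b at 1.10 Å. The saddle point shows C7-H7a at 1.93 Å at the transition state. The forecast of 1.60 Å for C7-H7a is 0.33 Å shorter than the calculated value. For the two bonds side by side, C7-H7a at the transition state, 1.93 Å, is longer than C7-H7b, 1.20 Å.

What do the bond orders say of the same picture? They come out as C7-H7a with a bond order of 0.51 at the transition state, C7-H7b with a bond order of 0.66 and H7a-H7b with a bond order of 0.28. The bond to the ring oxygen appears as C7-O5 with a bond order of 1.13.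

Where does the charge sit on the hydrogen of the long bond? The calculation assigns H7a with a charge of 0.12 e in the reactant and H7a with a charge of -0.12 e at the transition state. Its partner has H7b with a charge of 0.13 e in the reactant and H7b with a charge of 0.15 e at the transition state.

How far has each bond come? Counted as shares of the change between reactant and products, C7-H7a has made 47% of its change in bond order, and C7-H7b has made 30% of its change in bond order. For the forming bond, H7a-H7b has made 29% of its change in bond order. On average the three forming and breaking bonds stand at 35% of their change in bond order. As to the position of the saddle point, the blind forecast that the transition state would be late does not hold: the transition state is early.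

What does the step cost overall? The computed balance is a reaction energy of 71.9 kcal/mol. For the way back there is a reverse barrier of 11.1 kcal/mol above the products' complex.

How high is the climb itself? The data set's saddle point gives a barrier above the reactant that comes to 83.0 kcal/mol. Here the blind forecast of 82.0 kcal/mol for the barrier lies 1.0 kcal/mol under the calculated value and counts as a hit.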